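Let us start with what stands on the board. The diene `[CH2:5]=[CH:8]/[CH:2]=[CH:7]/OC(C)=O` carries an acetoxy group on C7, and its other end, C5, is a plain methylene. In `C=C[CH:6]=[O:3]` the aldehyde carbon C6 bears a vinyl group and is doubly bonded to O3. Two bonds form: C5-C6 forms, and C7-O3 forms. C5-C8 drops to a single bond, C2-C7 drops to a single bond, C6-O3 drops to a single bond, and C8-C2 rises to a double bond. The product `C=C[C@H:6]1[CH2:5][CH:8]=[CH:2][C@@H:7](OC(C)=O)[O:3]1` is a six-membered ring in which C7 holds two oxygens. At the saddle point the reacting atoms make a ring of six, and the approach is endo.

What would one say before seeing any energy? The forecaster reasoned that a carbonyl group should be a poorer partner than an alkene because its pi bond is strong. It thought that the ester oxygen on the diene and the vinyl group on the aldehyde would bring the frontier orbitals closer, so the climb should stay below that of a plain aldehyde. For the energy of reaction the forecaster argued that two pi bonds would be traded for two sigma bonds, and it expected a release smaller than in an all-carbon case.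

Now we need a convention: the level is ωB97M-V/def2-TZVP//B3LYP-D3(BJ)/def2-SVP in the gas phase and the energies are given in electronic energy, unless something else is named; a barrier is counted from the separated molecules. With that settled, the calculation finds a barrier of 22.6 kcal/mol in electronic energy above the separated molecules at ωB97M-V/def2-TZVP//B3LYP-D3(BJ)/def2-SVP in the gas phase. On the height of the saddle point, the blind forecast of 26.0 kcal/mol for the barrier in electronic energy above the separated molecules at ωB97M-V/def2-TZVP//B3LYP-D3(BJ)/def2-SVP in the gas phase lies 3.4 kcal/mol over the calculated value. The product side comes out with a -27.8 kcal/mol reaction energy in electronic energy between the separate, relaxed molecules of the two sides at ωB97M-V/def2-TZVP//B3LYP-D3(BJ)/def2-SVP in the gas phase. The blind forecast of -20.0 kcal/mol for the reaction energy in electronic energy between the separate, relaxed molecules of the two sides at ωB97M-V/def2-TZVP//B3LYP-D3(BJ)/def2-SVP in the gas phase lies 7.8 kcal/mol over the calculated value.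

That was one way of quoting this saddle point, and we walk through the kinds of energy in turn. As for the vibrational ground level, going from electronic energy to electronic energy with zero-point energy at B3LYP-D3(BJ)/def2-SVP in the gas phase raises the barrier, counted from the separated molecules, by 1.9 kcal/mol. The enthalpy of activation is the difference in heat content between the saddle point and the starting point, thermal terms included. For our pair, going from electronic energy to enthalpy at B3LYP-D3(BJ)/def2-SVP in the gas phase moves the barrier, counted from the separated molecules, by 0.8 kcal/mol, which counts as about the same. Next on the board is a barrier of 37.6 kcal/mol in free energy (harmonic, 1 atm) above the separated molecules at ωB97M-V/def2-TZVP//B3LYP-D3(BJ)/def2-SVP in the gas phase. With the soft vibrations handled differently we write down a barrier of 38.2 kcal/mol in free energy (low modes after Grimme, 1 atm) above the separated molecules at ωB97M-V/def2-TZVP//B3LYP-D3(BJ)/def2-SVP in the gas phase. Changing the standard state as well leaves us with a barrier of 36.3 kcal/mol in free energy (low modes after Grimme, 1 M) above the separated molecules at ωB97M-V/def2-TZVP//B3LYP-D3(BJ)/def2-SVP in the gas phase.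

The remaining question is where the count starts. The two molecules form a complex on their way in, and from there we have a barrier of 24.4 kcal/mol in electronic energy above the complex of the two partners at ωB97M-V/def2-TZVP//B3LYP-D3(BJ)/def2-SVP in the gas phase. In the free energy of the same starting point the board shows a barrier of 29.8 kcal/mol in free energy (harmonic, 1 atm) above the complex of the two partners at ωB97M-V/def2-TZVP//B3LYP-D3(BJ)/def2-SVP in the gas phase.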